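The forecaster thought of a formyl shift on seeing the two structures. I start there too, with what is drawn. The reactant is `[H]/N=C\[C:7](N)=[C:4](\[CH:8]=O)[NH2:9]`. C4 carries the formyl carbon C8 and the amino nitrogen N9. C7 carries another amino group and the imine arm. C4 and C7 share a double bond. The product is `[H]/N=C\[C:7](N)([CH:8]=O)[C-:4]=[NH2+:9]`. Now C8 sits on C7. C4 is drawn with a negative charge, and N9 with a positive one. I read off the changes. C7-C8 forms. C4-C8 breaks. C4-N9 rises to a double bond. C4-C7 drops to a single bond. Three atoms do the work: C4, C7 and C8.

Now the forecast, before any number. The forecaster pictured C8 bridging C4 and C7 on its way across. It reasoned that the product, a charge-separated ylide, should be much less stable than the conjugated starting material. The forecaster argued that the amino group on C4 would make the product possible at all, but that it would not make it comfortable. The forecaster inferred that the transition state should therefore look like the product. C8 was expected to stand closer to C7 than to C4 at that point. The forecaster also reasoned that an acyl carbon moving over a carbon-carbon bond should cost a great deal, since it saw no driving force and expected a charge-separated end. I commit to that picture as the thing to test.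

I take the geometry as my opening question. Where is C8 at the saddle point? I need an anchor for the old bond, and the optimised reactant has C4-C8 at 1.46 Å at the reactant end of the path. The new bond ends as C7-C8 at 1.53 Å at the product end of the path. Between these two anchors lies the saddle point, where the reacting atoms form a ring of three atoms. The forming bond comes out as C7-C8 at 1.75 Å at the transition state. On that distance, the forecast of 1.85 Å for C7-C8 was 0.10 Å too long, which counts as a hit. Next the bond that is being given up. The calculation finds C4-C8 at 1.87 Å. The forecast of 2.05 Å for C4-C8 was 0.18 Å too long.

Lengths are one measure. Bond orders are another, and I want both. A word on definitions: bond orders are Wiberg bond orders in the IAO basis and charges are IAO charges, at B3LYP-D3(BJ)/def2-SVP. At the saddle point I find C7-C8 with a bond order of 0.58 at the transition state and C4-C8 with a bond order of 0.47. The two spectator changes are also visible, with C4-N9 with a bond order of 1.46 and C4-C7 with a bond order of 1.13. How far along is each migrating contact? For the new one, C7-C8 has made 62% of its change in bond order. For the old one, C4-C8 has made 60% of its change in bond order. I also note that along the path C7-C8 and C4-C8 change together, and the path has a single stage. That brings me to the place of the saddle point on the path: the blind forecast that the transition state would be late holds: the saddle point is late.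

Only the energy is left. The convention has to be fixed: what follows is electronic energy at M06-2X/def2-TZVP on geometries from B3LYP-D3(BJ)/def2-SVP in the gas phase wherever nothing else is named, with each barrier counted from the minimum at the reactant end of the path. The two ends of the path differ by a reaction energy of 43.3 kcal/mol in electronic energy between the minima at the two ends of the path at M06-2X/def2-TZVP//B3LYP-D3(BJ)/def2-SVP in the gas phase. The climb to the three-atom ring comes out as a barrier of 58.0 kcal/mol in electronic energy above the minimum at the reactant end of the path at M06-2X/def2-TZVP//B3LYP-D3(BJ)/def2-SVP in the gas phase. As for the height, the blind forecast of 50.0 kcal/mol for the barrier in electronic energy above the minimum at the reactant end of the path at M06-2X/def2-TZVP//B3LYP-D3(BJ)/def2-SVP in the gas phase was 8.0 kcal/mol too low.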